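`C[C:5](C[CH:8]=[O:9])([OH:3])[CH2:2]N`

At the saddle point six reacting atoms, C2, C5, O3, H3, O9 and C8, form the ring in which the bonds change, and the reaction as drawn is `C[C:5](C[CH:8]=[O:9])([OH:3])[CH2:2]N>>C[C:5](C[CH:8]([OH:9])[CH2:2]N)=[O:3]`. A class here gathers steps in which the same bonds change; in this step a carbon-carbon bond forms, a hydrogen-oxygen bond forms, a carbon-carbon bond breaks, a hydrogen-oxygen bond breaks, a carbon-oxygen single bond becomes a double bond and a carbon-oxygen double bond becomes a single bond; its fellow members are steps that start from one molecule, from two public data sets, recomputed here. In the steps of one class the same bonds change and the same ones share an atom; the members have at most 10 non-hydrogen atoms. The reactant is an open chain that carries an alcohol, a primary amine and an aldehyde, and it has no formal charge. C5 bears four groups: a methyl group, the hydroxyl oxygen O3 with its hydrogen H3, the aminomethyl carbon C2, and a methylene that links C5 to the aldehyde carbon C8. C8 bears one hydrogen and is double-bonded to O9. C2 bears the amino group and two hydrogens. Between the carbons, C2-C5 breaks and C8-C2 forms. H3 changes partner: O3-H3 breaks and O9-H3 forms. C5-O3 rises to a double bond and C8-O9 drops to a single bond. The product is a ketone at C5, with O3 as its carbonyl oxygen, and a secondary alcohol at C8, where O9 now bears the former H3 and the new neighbour of C8 is C2. In this class one molecule passes through the saddle point; its barriers here are measured from the minimum at the reactant end of the path, at B3LYP-D3(BJ)/def2-SVP, gas phase, on that level's own geometries and harmonic frequencies. The zero-point energy is the vibrational energy left at absolute zero; the saddle point's share less the starting point's is added to the electronic barrier. This step has an electronic barrier of 61.2 kcal/mol; with zero-point energy it stands at 58.4 kcal/mol: a correction of -2.8 kcal/mol. The class is counted over 162 steps: their median correction is -3.3 kcal/mol, and four in five of them fall between -4.6 kcal/mol and -2.2 kcal/mol; the step told here lies inside that range. The rule to carry over: electronic barrier less 3.3 kcal/mol gives the barrier with zero-point energy, within 1.3 kcal/mol for at least four in five counted steps. Here: 57.9 kcal/mol with the median correction, 58.4 kcal/mol by the calculation: 0.5 kcal/mol apart, inside the margin. This step's electronic barrier is better taken from ωB97M-V/def2-TZVP, which on the same geometries gives 68.5 kcal/mol.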